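The forecaster's first thought, looking at the two drawings, would be that a carbon shifts from oxygen to nitrogen while the nitrogen-oxygen link would stay intact. Let us put the drawings up ourselves. The reactant is `CC(O)[NH:6][O:3][CH:5](C)O` and the product is `C[C@@H](O)[NH+:6]([O-:3])[C@@H:5](C)O`. In the reactant C5 is bonded to O3, and O3 is bonded to N6. In the product C5 is bonded to N6, N6 bears a formal positive charge and O3 a formal negative one. Between the two pictures C5-N6 forms and C5-O3 breaks. C5, N6 and O3 make a ring of three atoms at the saddle point.

Now the reasoning from the structures alone. The forecaster reasoned that a charge-separated product with nothing around it to steady the charges should lie above the neutral reactant. It reasoned that the transition state should therefore look like the product. The forecaster pictured C5 as a bridging carbon with some cationic character, and it thought that the hydroxyl group on C5 could support that carbon. The forecaster concluded that both partial bonds to C5 could be stretched at once. With a product-like saddle point, the new bond to nitrogen was expected to be the tighter of the two, and the bond to oxygen was expected to be the more stretched. The forecaster argued that a three-centre arrangement and an unfavourable product should make for a demanding barrier.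

We turn to the geometry. At the saddle point the calculation gives 2.16 Å for C5-N6 and 2.11 Å for C5-O3 at the transition state. We also want to know how much bonding is left there, and for that we need a convention: the charges are IAO charges and the bond orders are of Wiberg's kind, in the IAO basis, at B3LYP-D3(BJ)/def2-SVP on the data set's geometries. The calculation gives a bond order of 0.25 for C5-N6 at the transition state and a bond order of 0.23 for C5-O3. On how far each has come: C5-N6 has made 29% of its change in bond order, and C5-O3 has made 80% of its change in bond order. Averaged over both, the two forming and breaking bonds have made 55% of their change in bond order on average. The charges on the three ring atoms come next: the calculation gives C5 with a charge of 0.33 e, N6 with a charge of -0.22 e and O3 with a charge of -0.67 e.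

Now we need energies, and again a convention: unless something else is named, an energy here is an electronic energy at B3LYP-D3/TZVP in the gas phase, and a barrier is counted from the reactant as the data set optimised it on its own. The energies are the RGD1 data set's own, at B3LYP-D3/TZVP; the set assigned the saddle point to this reaction with a trained classifier and reports no path followed from it at a DFT level; bond orders and charges are ours, at B3LYP-D3(BJ)/def2-SVP on the data set's geometries. For the forward direction the calculation gives a 65.2 kcal/mol barrier in electronic energy at B3LYP-D3/TZVP in the gas phase (above the reactant as the data set optimised it on its own). Setting the two sides against each other, it gives a reaction energy of 11.5 kcal/mol in electronic energy at B3LYP-D3/TZVP in the gas phase (between the molecules of the two sides, each as the data set optimised it on its own). For the way back it gives a reverse barrier of 53.7 kcal/mol in electronic energy at B3LYP-D3/TZVP in the gas phase (above the product as the data set optimised it on its own).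

We go through the guesses one at a time. On the height of the barrier: the blind forecast of 45.0 kcal/mol for the barrier in electronic energy at B3LYP-D3/TZVP in the gas phase (above the reactant as the data set optimised it on its own) came out 20.2 kcal/mol too low. On the character of the saddle point: the blind forecast that the transition state would be late does not hold: the transition state is central. On the bond to nitrogen: the blind forecast of 1.95 Å for C5-N6 at the transition state came out 0.21 Å too short. On the bond to oxygen: the forecast of 2.05 Å for C5-O3 came out 0.06 Å too short, which counts as a hit.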